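Study notes, one step, worked from the drawing. `C[C:9](C)([C:4](=[O:6])[O-:1])[C:3](c1ccc([N+](=O)[O-])cc1)=[O:5]>>C[C:9](C)=[C:3](c1ccc([N+](=O)[O-])cc1)[O-:5].[C:4](=[O:6])=[O:1]`

Start with what sits around the reacting atoms. C9 is a quaternary carbon: it carries two methyl groups, the carboxylate carbon C4 and the ketone carbon C3. C3 also carries a benzene ring with a nitro group para to it. So the carboxylate and the ketone are both attached to the same carbon, C9. The step drawn here, read from left to right, is a loss of carbon dioxide from a beta-keto carboxylate.

Bond bookkeeping from the two sides of the arrow: one bond breaks, C4-C9, and none forms. Around it the drawing changes as well. O1-C4 rises to a double bond, C9-C3 rises to a double bond, and C3-O5 drops to a single bond. C4-O6 is drawn double on both sides. The formal negative charge starts on O1 and ends on O5.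

Open questions for myself. How long is C4-C9 at the saddle point? How far has that bond gone by then, and what do the carbon-oxygen bonds and C9-C3 look like at that moment? Which way do the charges on C4 and C9 move? Is there anything on the path between the two ends? How high is the climb, and where does the step end?

The saddle point has a single imaginary frequency of 265i cm-1. For the breaking bond, the reactant has C4-C9 measuring 1.57 Å at the reactant end of the path, and the saddle point has C4-C9 measuring 2.53 Å at the transition state. By bond order is meant the Wiberg bond order in the IAO basis, by charge the IAO charge. The calculation has a bond order of 0.14 for C4-C9 at the transition state, and C4-C9 has covered 86% of the way to its product bond order. In the departing unit, the structure has a bond order of 1.84 for O1-C4 and a bond order of 1.83 for C4-O6. On the ketone side, it has a bond order of 1.44 for C9-C3 and a bond order of 1.36 for C3-O5. Along the path, the transition state is late, and the path has a single stage.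

Now the charges on the two carbons of the breaking bond. The reactant has a charge of 0.51 e on C4 at the reactant end of the path, against a charge of 0.65 e on C4 at the transition state. For the other carbon, the reactant has a charge of -0.06 e on C9 at the reactant end of the path, against a charge of -0.14 e on C9 at the transition state.

Now the height. Unless something else is named, an energy here is an enthalpy at B3LYP-D3(BJ)/ma-def2-SVP (with p functions on hydrogen) in a conductor-like polarizable continuum model of water and a barrier is counted from the minimum at the reactant end of the path; the geometries were optimised in that medium too. How much does the answer depend on the method? The barrier in enthalpy above the minimum at the reactant end of the path in a conductor-like polarizable continuum model of water, always with the saddle point and the minima on both sides as optimised at B3LYP-D3(BJ)/ma-def2-SVP (with p functions on hydrogen), comes to 18.5 kcal/mol at B3LYP-D3(BJ)/ma-def2-SVP (with p functions on hydrogen), 15.2 kcal/mol at B3LYP-D3(BJ)/def2-TZVP, 20.8 kcal/mol at M06-2X/def2-TZVP and 20.1 kcal/mol at ωB97X-D/def2-TZVP. What does the surrounding medium do to the barrier? Going from the gas phase to a conductor-like polarizable continuum model of water at B3LYP-D3(BJ)/ma-def2-SVP (with p functions on hydrogen), both on the geometries optimised in a conductor-like polarizable continuum model of water, in electronic energy, raises the barrier, counted from the reactant at its lowest located minimum, by 8.9 kcal/mol. Last question: where does the step end? The two ends of the path are separated by a reaction energy of 17.5 kcal/mol between the minima at the two ends of the path, in enthalpy at B3LYP-D3(BJ)/ma-def2-SVP (with p functions on hydrogen) in a conductor-like polarizable continuum model of water.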